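`c1csc([C:9]#[N+:8][O-:3])c1.C/[CH:4]=[CH:2]/Cl`

Notes to self on this one. The ring to watch has five atoms: O3, N8, C9, C2 and C4. Drawn out, the step is `c1csc([C:9]#[N+:8][O-:3])c1.C/[CH:4]=[CH:2]/Cl>>C[C@H:4]1[O:3][N:8]=[C:9](c2cccs2)[C@@H:2]1Cl`.

The step drawn here, read from left to right, is a 1,3-dipolar cycloaddition of a nitrile oxide to an alkene. Here partner A is `[O-:3][N+:8]#[C:9]c1cccs1`, which bears O3, N8 and C9, and partner B is `C/[CH:4]=[CH:2]/Cl`, which bears C2 and C4.

Reading the structures: C9 carries the thiophene ring and is triply bonded to N8, which has the formal positive charge. N8 also carries O3, which has the formal negative charge. On partner B, C2 holds the chlorine and C4 the methyl group, with a double bond between these two carbons. Two bonds form, C9-C2 and O3-C4, and they close the ring. C2-C4 drops to a single bond. C9-N8 is drawn triple on the left and double on the right.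

Open questions: how long are the new bonds at the saddle point, how far has each come, which partner gives electrons, what does bending each partner into shape cost, how high is the barrier, and where does the step end?

The optimised saddle point has lengths of 2.19 Å for C9-C2 and 2.28 Å for O3-C4 at the transition state. At the other end of the path stand a C9-C2 distance of 1.51 Å at the product end of the path and an O3-C4 distance of 1.45 Å.

A note on terms for later: by bond order is meant the Wiberg bond order in the IAO basis, by charge the IAO charge, at B3LYP-D3(BJ)/def2-SVP. The bond order of C9-C2 at the transition state, 0.31, is larger than that of O3-C4, 0.23. C9-C2 has covered 31% of the way to its product bond order at the transition state, and O3-C4 has covered 25% of the way to its product bond order. On average the two forming bonds stand at 28% of their change in bond order, and this is an early transition state. The bonds already present in the partners show a C9-N8 bond order of 2.02 at the transition state, a C2-C4 bond order of 1.59 and an O3-N8 bond order of 1.40. As for the shape of the path, along the path the bonds change in one stage.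

Which partner gives electrons? At the saddle point, partner B has given up 0.04 e of charge at the transition state, and partner A has taken up 0.04 e of charge at the transition state.

Now the energies, with one convention to keep in mind: unless something else is named, an energy here is an electronic energy at B3LYP-D3(BJ)/def2-TZVP on geometries from B3LYP-D3(BJ)/def2-SVP in the gas phase and a barrier is counted from the separated molecules. What does the bending cost each partner? The electronic distortion energy of partner B at B3LYP-D3(BJ)/def2-SVP in the gas phase, 6.0 kcal/mol, is smaller than that of partner A, 20.3 kcal/mol. Setting the cost of bending against the attraction between the bent partners, the 20.3 kcal/mol of electronic energy to distort partner A, the 6.0 kcal/mol of electronic energy to distort partner B and the electronic interaction energy of -16.9 kcal/mol between them add up to the barrier of 9.4 kcal/mol in electronic energy above the separated molecules at B3LYP-D3(BJ)/def2-SVP in the gas phase.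

How high is the barrier at the home level of these notes? The calculation gives a 12.4 kcal/mol barrier at B3LYP-D3(BJ)/def2-TZVP//B3LYP-D3(BJ)/def2-SVP in the gas phase, in electronic energy, above the separated molecules.

Where does the step end? It ends at a -40.3 kcal/mol reaction energy at B3LYP-D3(BJ)/def2-TZVP//B3LYP-D3(BJ)/def2-SVP in the gas phase, in electronic energy, between the separate, relaxed molecules of the two sides. For steps of this kind the more reliable ωB97M-V/def2-TZVP puts the reaction energy about 12 kcal/mol lower than B3LYP-D3(BJ)/def2-TZVP does, which would make it about -52 kcal/mol for this step. ωB97M-V/def2-TZVP also gives this step a barrier of 14.1 kcal/mol, though it may overshoot there.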